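Which bonds have to be made and broken to get from the left side to the right side of `FC(F)(F)c1ccc([N:1]=[N+:7]=[N-:4])cc1.C[C:9]#[CH:5]>>C[c:9]1[n:1](-c2ccc(C(F)(F)F)cc2)[n:7][n:4][cH:5]1`?

As drawn, from left to right, this step is a 1,3-dipolar cycloaddition of an azide to an alkyne.

Let us take it atom by atom. The bonds to make are N1-C9 and N4-C5, and no bond of the drawing breaks outright. Now look at the two molecules that carry these atoms. The azide is a benzene ring with the azide group on one carbon and a trifluoromethyl group on the carbon para to it. Its chain of three nitrogens runs N1, N7, N4: N1 is bonded to the benzene ring, N7 in the middle carries a formal positive charge, and N4 at the end carries a formal negative charge. The alkyne is propyne. C9 is its internal alkyne carbon and bears the methyl group; C5 is its terminal carbon and bears a hydrogen. N1-C9 therefore joins the nitrogen that bears the benzene ring to the carbon that bears the methyl group, and N4-C5 joins the negatively charged nitrogen to the carbon that bears the hydrogen. Draw the product with alternating bonds: N1-N7, double in the azide, drops to a single bond, and C9-C5, triple in the alkyne, is a double bond. The product is a triazole, a five-membered ring of N1, N7, N4, C5 and C9, with no formal charges, and its methyl group stands next to the benzene ring.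

The zero of every barrier is the separated molecules; every structure stays as optimised in the gas phase; a solvent model changes the energy alone; the barriers told here are electronic energies, all at B3LYP-D3(BJ)/def2-SVP. For this step the calculation gives a barrier of 14.0 kcal/mol in the gas phase and of 15.1 kcal/mol in a conductor-like polarizable continuum model of toluene, and the shift is +1.1 kcal/mol. In the class as counted, 486 steps, this change of medium moves the barrier by +1.1 kcal/mol in the median; +0.6 kcal/mol to +1.7 kcal/mol covers eight of ten steps; this step is one of the counted; it lies within that span. Should a further step of the class come up, the barrier in the conductor-like model of toluene is estimated as the one in the gas phase plus 1.1 kcal/mol; the margin that goes with the estimate is 0.6 kcal/mol, the farthest that the span runs from its median; the margin takes up the spread of the shift: how near a continuum model comes to a real solvent is another matter; more than half of the median shift is margin here (0.6 kcal/mol of 1.1 kcal/mol): the direction carries to a further step, the size much less so. For the step at hand, 14.0 kcal/mol plus 1.1 kcal/mol gives 15.1 kcal/mol, the very value computed in the conductor-like model of toluene, to the tenth; without the 1.1 kcal/mol of the rule the gap is 1.1 kcal/mol.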